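On the left of the arrow stand two molecules. In `FC(F)(F)[C:3]#[N+:5][N-:7]c1ccccc1` the trifluoromethyl group sits on C3, a phenyl ring sits on N7, and N5 lies between C3 and N7. N5 bears no group of its own, only its bonds to C3 and N7. It carries a formal positive charge, and N7 carries a formal negative charge. In `C[CH:9]=[O:8]` a methyl group and a hydrogen sit on C9, and O8 is joined to C9 by a double bond. The whole reaction, with its labels, is `FC(F)(F)[C:3]#[N+:5][N-:7]c1ccccc1.C[CH:9]=[O:8]>>C[C@@H:9]1[N:7](c2ccccc2)[N:5]=[C:3](C(F)(F)F)[O:8]1`.

Reading across the arrow, two bonds form: C3-O8 and N7-C9. The drawing pairs O8 with C3, the end that bears the trifluoromethyl group, and C9 with N7, the end that bears the phenyl ring. The product `C[C@H:9]1[O:8][C:3](C(F)(F)F)=[N:5][N:7]1c1ccccc1` holds a ring of five atoms. That ring runs from C3 through N5, N7, C9 and O8 and back to C3. O8-C9 drops to a single bond. C3-N5 is drawn as a triple bond on the left and as a double bond on the right. The step drawn here, read from left to right, is a 1,3-dipolar cycloaddition of a nitrile imine to a carbonyl group.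

Two conventions hold from here on. Energies are given in electronic energy at B3LYP-D3(BJ)/def2-SVP in the gas phase, unless something else is named, and a barrier is counted from the complex of the two partners. Bond orders are Wiberg bond orders in the IAO basis.

Now look at C3 with O8 and at N7 with C9. At 3% of the stretch of the path in which the bonds change the electronic energy at B3LYP-D3(BJ)/def2-SVP in the gas phase is 5.5 kcal/mol above the complex of the two partners, with C3-O8 at 2.47 Å (bond order 0.05), N7-C9 at 2.56 Å (0.07).

Where does the transition state lie? The transition state lies at 37% of the stretch of the path in which the bonds change.

What are the separations C3-O8 and N7-C9 at the transition state? At 37% of the stretch of the path in which the bonds change the electronic energy at B3LYP-D3(BJ)/def2-SVP in the gas phase is 10.2 kcal/mol above the complex of the two partners, with C3-O8 at 1.98 Å (bond order 0.29), N7-C9 at 2.30 Å (0.23).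

How high does the transition state stand? The computed height is a barrier in electronic energy above the complex of the two partners at B3LYP-D3(BJ)/def2-SVP in the gas phase that comes to 10.2 kcal/mol. Beside it stands a barrier in electronic energy above the complex of the two partners at ωB97M-V/def2-TZVP//B3LYP-D3(BJ)/def2-SVP in the gas phase that comes to 11.8 kcal/mol.

How far have the bond changes come at the transition state? Judged by how far the bond changes have come at the transition state, 26% on average (under 40% early, over 60% late), the transition state is early; the per cent of the stretch says where it lies on the way, which is another measure. The path runs in one stage.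

The atoms to look at once more are C3, O8, N7 and C9. At 73% of the stretch of the path in which the bonds change the electronic energy at B3LYP-D3(BJ)/def2-SVP in the gas phase is 9.3 kcal/mol below the complex of the two partners, with C3-O8 at 1.46 Å (bond order 0.89), N7-C9 at 1.95 Å (0.65). The point at 73% of that stretch is not the path's end: its energy stands 36.4 kcal/mol above the minimum at the product end of the path. The calculation gives a reaction energy in electronic energy between the minima at the two ends of the path at B3LYP-D3(BJ)/def2-SVP in the gas phase that comes to -45.7 kcal/mol.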